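The question: which bonds change in this step, between which named atoms, and how far and which way is its barrier corrected? In the reaction as drawn, `CS[C:5](=[S:6])[O:1][C@H:7](C(C)=O)[CH2:2]c1ccccc1>>CS[C:5]([SH:6])=[O:1].CC(=O)/[CH:7]=[CH:2]\c1ccccc1`, C7 bears an acetyl group, one hydrogen and O1, and the carbon next to it, C2, bears a phenyl ring, H2 and one further hydrogen. As drawn, from left to right, this step is a Chugaev elimination. The reactant `CS[C:5](=[S:6])[O:1][C@H:7](C(C)=O)[CH2:2]c1ccccc1` is a single molecule, and the step splits it into two. At the other side of O1 stands C5, which carries a methylsulfanyl group and S6 by a double bond. O1 is thus the link between C5 and C7, and the chain C7, O1, C5, S6 ends in sulfur. C7 is a stereocentre as drawn. None of the bonds inside the acetyl group, the phenyl ring or the methylsulfanyl group changes. Two bonds break: H2-C2 and C7-O1. One bond forms: H2-S6, so H2 leaves C2 and ends on the sulfur S6. Three bonds change their order. In `CC(=O)/[CH:7]=[CH:2]\c1ccccc1`, C2-C7 rises to a double bond, and each of these two carbons now bears one hydrogen, C7 with the acetyl group and C2 with the phenyl ring. In `CS[C:5](=[O:1])[SH:6]`, O1-C5 rises to a double bond and C5-S6 drops to a single bond, so C5 bears a carbonyl oxygen, and S6 now bears the former H2. At the saddle point the reacting atoms S6, C5, O1, C7, C2 and H2 form a ring of six atoms, with the acetyl carbonyl group s-cis to the forming C2-C7 double bond. Counted from the reactant at its lowest located minimum; in this class one molecule passes through the saddle point; all at B3LYP-D3(BJ)/def2-SVP in the gas phase, the geometries and harmonic frequencies too. Vibrations keep half a quantum each even at absolute zero: the zero-point energy; its change on the way to the saddle point goes into the barrier. The barrier goes from 43.2 kcal/mol in electronic energy to 39.0 kcal/mol with zero-point energy: by -4.2 kcal/mol. 109 reactions of the class are counted: their median correction is -4.5 kcal/mol, and four of five run from -5.2 kcal/mol to -3.6 kcal/mol. Taking 4.5 kcal/mol off the electronic barrier of each of these reactions gave the one with zero-point energy to within 0.9 kcal/mol in at least four cases in five: the margin to keep. What the median correction gives here, 38.7 kcal/mol, misses the computed 39.0 kcal/mol by 0.3 kcal/mol: inside the margin. On the same geometries the more reliable ωB97M-V/def2-TZVP gives this step an electronic barrier of 51.0 kcal/mol.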